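`COc1ccccc1[C:4]1=[C:3](C#N)[C@H:9]2O[C@@H:6]1[CH:2]=[CH:1]2>>COc1ccccc1[C:4]#[C:3]C#N.o1[cH:9][cH:1][cH:2][cH:6]1`

`CC(C)C[C:4]1=[C:3](C#N)[C@@H:9]2O[C@H:6]1[CH:2]=[CH:1]2>>CC(C)C[C:4]#[C:3]C#N.o1[cH:9][cH:1][cH:2][cH:6]1`

Taken from left to right as drawn, the one reaction is a retro-Diels-Alder loss of an alkyne from a 7-oxanorbornadiene to a furan and so is the other.

The 2-methoxyphenyl member and the isobutyl member share one bicyclic core and one set of bond changes. On the left-hand side of each stands a single molecule in which the bridgehead carbons C9 and C6 are linked by three bridges: the ring oxygen, the pair C1 and C2 joined by a double bond, and the pair C3 and C4 joined by a double bond. C3 is bonded to C9 and carries a cyano group, and C4 is bonded to C6. On the right-hand side of each stand two molecules: furan, which holds the oxygen with C9, C1, C2 and C6, and an alkyne with C3 and C4 as its triple-bonded carbons. C9-C3 breaks, and C6-C4 breaks. C9-C1 rises to a double bond, C2-C6 rises to a double bond, C1-C2 drops to a single bond, and C4-C3 rises to a triple bond. The one group that changes stands on C4 on each side, an atom whose bonds change. In the 2-methoxyphenyl member a carbon of a benzene ring is bonded to C4, and the methoxy group sits on the neighbouring ring carbon, further off. In the isobutyl member a methylene carbon is bonded to C4, and the branching carbon with its two methyl groups lies next to that methylene carbon, further off.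

One definition serves both members: right-hand side less left-hand side, taken between the separate, relaxed molecules of the two sides; structures are not part of the comparison: reactants and products are those optimised at B3LYP-D3(BJ)/def2-SVP for both levels; reaction energies are ranked with their signs, the more negative being the lower, and not ranked at 1.0 kcal/mol or less apart; what is compared throughout is the electronic reaction energy in the gas phase.

At B3LYP-D3(BJ)/def2-SVP the reaction energy of the 2-methoxyphenyl member is 13.8 kcal/mol and that of the isobutyl member 12.2 kcal/mol; the difference comes to 1.6 kcal/mol, and the lower value belongs to the isobutyl member.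

The 2-methoxyphenyl member has a reaction energy of 18.0 kcal/mol at ωB97M-V/def2-TZVP, the isobutyl member one of 16.8 kcal/mol: the isobutyl member is lower in reaction energy by 1.2 kcal/mol.

Subtracting the 2-methoxyphenyl member's reaction energy from the isobutyl member's gives the energy of a formal exchange: the isobutyl member's reaction forwards, the 2-methoxyphenyl member's backwards.

From B3LYP-D3(BJ)/def2-SVP to ωB97M-V/def2-TZVP, +4.2 kcal/mol is the shift of the 2-methoxyphenyl member's reaction energy and +4.6 kcal/mol that of the isobutyl member's; the difference between the two changes by 0.4 kcal/mol, from -1.6 kcal/mol to -1.2 kcal/mol.

Within the class (202 counted pairs from 157 reactions), signs aside, the median is 1.8 kcal/mol for a reaction energy's shift and 0.4 kcal/mol for a difference's change, and 1.2 kcal/mol bounds the change in eight pairs out of ten; ranking is possible at B3LYP-D3(BJ)/def2-SVP for 108 pairs: at ωB97M-V/def2-TZVP the ranking comes out the same in 98, opposite in none, too close to call in 10; this pair is part of that count.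

On a further pair from this class, no correction is applied: the difference at B3LYP-D3(BJ)/def2-SVP is taken over at ωB97M-V/def2-TZVP, and eight times out of ten that misses by 1.2 kcal/mol or less; of the 108 ranked pairs the ranking survives in 98; the 0.4 kcal/mol of a difference compares with 1.8 kcal/mol for a reaction energy on its own: at least double; agreement between the two settings is counted; the accuracy of either level is a separate matter.

Held against that rule, this pair's difference changes by 0.4 kcal/mol, within the rule's 1.2 kcal/mol; the isobutyl member stays the lower member, at B3LYP-D3(BJ)/def2-SVP and at ωB97M-V/def2-TZVP.

How often such an estimate holds was counted on some computed cases of the class; for further cases it may hold less often.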